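I start with the drawing: `C[C:1](C)([CH2:7]C(F)(F)F)[N+:2](=[O:3])[O-:4]>>C[C:1](C)=[CH:7]C(F)(F)F.[N:2](=[O:3])[OH:4]`. C1 carries two methyl groups, the nitro group through N2, and C7. C7 is a methylene carbon, and it carries the trifluoromethyl group. One of its hydrogens is H7. In the nitro group, N2 bears a formal positive charge and O4 a formal negative charge, and O3 is drawn with a double bond to N2.

Now I read off the changes. H7 leaves C7 and ends on O4, so H7-O4 forms and H7-C7 breaks. C1-N2 breaks in the same step. C7-C1 rises to a double bond. The right side holds `CC(C)=CC(F)(F)F` and `O=NO`.

The step drawn here, read from left to right, is a five-centre loss of nitrous acid from a nitroalkane.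

Two questions are open for me. How high is the saddle point of this step? And how far does that number differ from level to level? I work with one set of structures: the saddle point and the minima on both sides were optimised at B3LYP-D3(BJ)/def2-SVP. Every other level is a single point on those structures.

Energies are given in electronic energy at B3LYP-D3(BJ)/def2-SVP in the gas phase and a barrier is counted from the reactant at its lowest located minimum, unless something else is named. For the step as drawn, the calculation gives a 41.1 kcal/mol barrier at B3LYP-D3(BJ)/def2-SVP in the gas phase, in electronic energy, above the reactant at its lowest located minimum. I write beside it a reaction energy of 26.7 kcal/mol at B3LYP-D3(BJ)/def2-SVP in the gas phase, in electronic energy, between the separate, relaxed molecules of the two sides.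

I keep the structures and take one functional after another. The saddle point now carries a 43.8 kcal/mol barrier at PBE0-D3(BJ)/def2-SVP//B3LYP-D3(BJ)/def2-SVP in the gas phase, in electronic energy, above the reactant at its lowest located minimum. The two sides are separated by a reaction energy of 31.8 kcal/mol at PBE0-D3(BJ)/def2-SVP//B3LYP-D3(BJ)/def2-SVP in the gas phase, in electronic energy, between the separate, relaxed molecules of the two sides. With B3LYP-D3(BJ)/def2-SVP as the reference, PBE0-D3(BJ)/def2-SVP//B3LYP-D3(BJ)/def2-SVP gives a barrier, counted from the reactant at its lowest located minimum, that is 2.7 kcal/mol higher, in electronic energy in the gas phase.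

Then comes the next functional. I note a 45.9 kcal/mol barrier at ωB97X-D/def2-SVP//B3LYP-D3(BJ)/def2-SVP in the gas phase, in electronic energy, above the reactant at its lowest located minimum. Beside it stands a reaction energy of 29.2 kcal/mol at ωB97X-D/def2-SVP//B3LYP-D3(BJ)/def2-SVP in the gas phase, in electronic energy, between the separate, relaxed molecules of the two sides. With B3LYP-D3(BJ)/def2-SVP as the reference, ωB97X-D/def2-SVP//B3LYP-D3(BJ)/def2-SVP gives a barrier, counted from the reactant at its lowest located minimum, that is 4.8 kcal/mol higher, in electronic energy in the gas phase.

I stay with this functional and change the basis set. The step now has a 44.3 kcal/mol barrier at ωB97X-D/def2-TZVP//B3LYP-D3(BJ)/def2-SVP in the gas phase, in electronic energy, above the reactant at its lowest located minimum. Its two sides are separated by a reaction energy of 22.3 kcal/mol at ωB97X-D/def2-TZVP//B3LYP-D3(BJ)/def2-SVP in the gas phase, in electronic energy, between the separate, relaxed molecules of the two sides. With B3LYP-D3(BJ)/def2-SVP as the reference, ωB97X-D/def2-TZVP//B3LYP-D3(BJ)/def2-SVP gives a barrier, counted from the reactant at its lowest located minimum, that is 3.2 kcal/mol higher, in electronic energy in the gas phase.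

My next functional comes with two basis sets. With the first of them, the calculation gives a 45.9 kcal/mol barrier at M06-2X/def2-TZVP//B3LYP-D3(BJ)/def2-SVP in the gas phase, in electronic energy, above the reactant at its lowest located minimum. I record a reaction energy of 22.0 kcal/mol at M06-2X/def2-TZVP//B3LYP-D3(BJ)/def2-SVP in the gas phase, in electronic energy, between the separate, relaxed molecules of the two sides. With B3LYP-D3(BJ)/def2-SVP as the reference, M06-2X/def2-TZVP//B3LYP-D3(BJ)/def2-SVP gives a barrier, counted from the reactant at its lowest located minimum, that is 4.8 kcal/mol higher, in electronic energy in the gas phase.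

Then I turn to the other basis set. The same saddle point carries a 45.6 kcal/mol barrier at M06-2X/6-311+G(d,p)//B3LYP-D3(BJ)/def2-SVP in the gas phase, in electronic energy, above the reactant at its lowest located minimum. The two sides are separated by a reaction energy of 23.7 kcal/mol at M06-2X/6-311+G(d,p)//B3LYP-D3(BJ)/def2-SVP in the gas phase, in electronic energy, between the separate, relaxed molecules of the two sides. With B3LYP-D3(BJ)/def2-SVP as the reference, M06-2X/6-311+G(d,p)//B3LYP-D3(BJ)/def2-SVP gives a barrier, counted from the reactant at its lowest located minimum, that is 4.5 kcal/mol higher, in electronic energy in the gas phase.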